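A: Here is the structure: `CS(=O)(=O)NC(=O)CCc1cn(-c2ccc(Br)cc2)n[c:5]1[CH:3]1[CH2:4][CH2:2][N:8]([CH:1]=[O:7])[CH2:9][CH2:6]1`

B: Start at the methyl on the sulfonyl group. The sulfonyl sits on an amide nitrogen, and the amide carbonyl leads through a short methylene chain to a pyrazole ring, whose nitrogen bears a bromophenyl group.

A: Pyrazole atom C5 is bonded to C3 of a piperidine ring, C4-C2-N8-C9-C6-C3, and N8 carries the formyl group, C1 with O7.

B: The motion is a piperidine ring moving out of its chair.

A: In the chair, C5 on C3 is equatorial. The two minima are a chair and a twist-boat.

B: The origin of both geometries and energies is the neural network potential OrbMol v2.

A: Now the forecast, made from the drawing and the motion.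

B: The forecaster began from cyclohexane, which this ring resembles, and took that ring's familiar costs for the crest and the twist-boat. N8 carried the formyl group, and its lone pair was delocalised into the carbonyl, which held the nitrogen almost planar and removed a torsional penalty, so the crest was judged to come down a little. That saving was held to be modest, for the amide had to stay conjugated and the strain between the formyl group and the methylenes C2 and C9 hardly changed. The pyrazole at C3 was thought to lose some comfort in the twist-boat, against ring hydrogens and the side chain, and this cancelled part of the saving. The sulfonamide chain and the bromophenyl group were treated as spectators, and any folded hydrogen bond from the acidic nitrogen hydrogen was assumed to survive along the path with no net effect. The forecast therefore settled on a barrier just under the cyclohexane value and a twist-boat near that ring's figure.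

A: What did the calculation find at the top of the path?

B: The measure is gas-phase electronic energy, from the first minimum. The path crosses a saddle point 8.0 kcal/mol above the start.

A: One initial conformer stands behind the barrier.

B: For the barrier the forecast came to 9.8 kcal/mol, 1.8 kcal/mol too high.

A: And the far end of the step?

B: Counted from the start, the final form is 4.6 kcal/mol higher. That leaves 3.4 kcal/mol for the reverse step.

A: The forecast of 5.2 kcal/mol for the end minus the start turned out 0.6 kcal/mol too high.

B: What shape does the ring take along the way?

A: The total pucker of the ring reads 0.61 Å at the transition state, against 0.56 Å in the chair and 0.77 Å in the twist-boat. The angle sum at N8 goes from about 360° in the chair to 360° at the saddle point and to about 360° in the twist-boat.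

B: The potential mimics ωB97M-V in def2-TZVPD.

A: And the formyl group at the saddle?

B: The twist about N8-C1 (zero when flat) is about 0° at the transition state.

A: The step stops before the inverted chair, which was not calculated.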